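Bonds to make and break, by label, in `[BH3-:9][NH3+:4].c1ccc(/[CH:7]=[N:8]/c2ccoc2)cc1>>[BH2:9][NH2:4].c1ccc([CH2:7][NH:8]c2ccoc2)cc1`: H4-N8 and H9-C7 form, H4-N4 and B9-H9 break. As drawn, from left to right, this step is a transfer of two hydrogens from an amine borane to an imine. The amine borane is `[BH3-:9][NH3+:4]`: one boron, B9, joined to one nitrogen, N4. As drawn, B9 carries three hydrogens and a formal negative charge, and N4 carries three hydrogens and a formal positive charge, so the molecule is neutral overall, with its two charges on neighbouring atoms. Of those six hydrogens, two react: H9 on B9 and H4 on N4. The other four stay where they are. The imine is `[CH:7](=[N:8]\c1ccoc1)/c1ccccc1`. Its reacting unit is the C7-N8 double bond. C7 carries one hydrogen and a phenyl ring, six-membered. N8 carries no hydrogen and a furan ring, five-membered with one oxygen, attached through a ring carbon that is not a neighbour of that oxygen. Neither ring has an atom in the list of changing bonds. Note the pairing: H9 moves from boron to carbon, from B9 to C7, and H4 moves from nitrogen to nitrogen, from N4 to N8. Each hydrogen thus ends up on one end of the imine unit, and C7-N8 drops to a single bond. In the new amine `c1ccc([CH2:7][NH:8]c2ccoc2)cc1`, C7 bears two hydrogens and the phenyl ring, and N8 bears the former H4 and the furan ring. In `[BH2:9][NH2:4]`, B9 and N4 each bear two hydrogens, and both atoms are neutral as drawn. Electronic energies in the gas phase, barriers from the separated molecules; both levels on geometries from B3LYP-D3(BJ)/def2-SVP. This step's barrier is 13.3 kcal/mol at B3LYP/def2-SVP and 5.5 kcal/mol at B3LYP-D3(BJ)/def2-SVP: it moves by -7.8 kcal/mol. The class's own record, 52 steps computed alike: a median move of -7.4 kcal/mol, eight of ten from -8.0 kcal/mol to -6.5 kcal/mol: this step lies inside that span. A next step of this class computed alike: its barrier at B3LYP/def2-SVP plus the class's median, give or take 0.9 kcal/mol, is what to expect at B3LYP-D3(BJ)/def2-SVP: it held in eight of ten or more of these steps. For this step the sum is 5.9 kcal/mol and the barrier at B3LYP-D3(BJ)/def2-SVP 5.5 kcal/mol: 0.4 kcal/mol apart, within the allowance; without the median added the miss is 7.8 kcal/mol; this step is one of the 52 steps counted.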